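`C/[C:6](N)=[C:9](/O)[C:1](=[O:5])[OH:7]`

Two bonds carry this step: C6-O7 forms and C1-O7 breaks. In plain words, the hydroxyl group of the acid leaves the carboxyl carbon C1 and lands on C6, the alkene carbon that already holds a methyl and an amino group. The starting material is `C/[C:6](N)=[C:9](/O)[C:1](=[O:5])[OH:7]` and what comes out is `C[C:6](N)([OH:7])[C:9](O)=[C:1]=[O:5]`.

Reading the drawings further, C6 is joined to C9 by a double bond in the starting material, and C9 carries its own hydroxyl group and the acid carbon C1. Once O7 has moved, C9-C6 drops to a single bond. C1-C9 rises to a double bond. C1 then has only two neighbours, C9 and O5, with a double bond drawn to each. C6 ends with four substituents: methyl, amino, hydroxyl and C9.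

O7 has to reach from C1 across C9 to C6, so at the saddle point the reacting atoms C1, C9, C6 and O7 form a ring of four atoms. How high is the climb through such a ring? How much energy is still stored in the product once the path has ended? And how does the answer move when the same structures are handed to another method?

Before any energy, the convention: barriers are counted from the minimum at the reactant end of the path; unless something else is named they are given in electronic energy, in the gas phase, at B3LYP-D3(BJ)/def2-SVP. That is also the level at which the saddle point and the minima on both sides were found; every other value is a single point on those structures.

For the hydroxyl shift the calculation gives a barrier of 63.4 kcal/mol in electronic energy above the minimum at the reactant end of the path at B3LYP-D3(BJ)/def2-SVP in the gas phase. For the product end it gives a reaction energy in electronic energy between the minima at the two ends of the path at B3LYP-D3(BJ)/def2-SVP in the gas phase that comes to 42.4 kcal/mol.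

The nearest relative comes next, the same method with the dispersion term taken away. Here the calculation gives a barrier of 63.9 kcal/mol in electronic energy above the minimum at the reactant end of the path at B3LYP/def2-SVP//B3LYP-D3(BJ)/def2-SVP in the gas phase. As for the correction itself, at B3LYP-D3(BJ)/def2-SVP, in electronic energy, the D3(BJ) dispersion term moves the barrier, counted from the minimum at the reactant end of the path, by 0.4 kcal/mol, which counts as about the same. The product end shows a reaction energy in electronic energy between the minima at the two ends of the path at B3LYP/def2-SVP//B3LYP-D3(BJ)/def2-SVP in the gas phase that comes to 43.2 kcal/mol.

Then come the two levels with the triple-zeta basis. For the barrier, set against B3LYP-D3(BJ)/def2-SVP, M06-2X/def2-TZVP//B3LYP-D3(BJ)/def2-SVP raises the barrier, counted from the minimum at the reactant end of the path, by 2.5 kcal/mol, both in electronic energy in the gas phase. The calculation gives a barrier of 65.9 kcal/mol in electronic energy above the minimum at the reactant end of the path at M06-2X/def2-TZVP//B3LYP-D3(BJ)/def2-SVP in the gas phase, and alongside it a reaction energy in electronic energy between the minima at the two ends of the path at M06-2X/def2-TZVP//B3LYP-D3(BJ)/def2-SVP in the gas phase that comes to 39.6 kcal/mol.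

What does the remaining level make of the same saddle point? The calculation gives a barrier of 62.0 kcal/mol in electronic energy above the minimum at the reactant end of the path at ωB97M-V/def2-TZVP//B3LYP-D3(BJ)/def2-SVP in the gas phase. For the product end it gives a reaction energy in electronic energy between the minima at the two ends of the path at ωB97M-V/def2-TZVP//B3LYP-D3(BJ)/def2-SVP in the gas phase that comes to 39.0 kcal/mol. As for the barrier, set against B3LYP-D3(BJ)/def2-SVP, ωB97M-V/def2-TZVP//B3LYP-D3(BJ)/def2-SVP lowers the barrier, counted from the minimum at the reactant end of the path, by 1.4 kcal/mol, both in electronic energy in the gas phase.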